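What barrier does this step carry in each of two calculations, and what do I allow for on a next step of its class?

Start with what the drawing shows at the reacting atoms, in the step `CO[CH2:2][C@H:8]1C[O:1]1>>C1[O+:1]=[C-:8]1.CO[CH3:2]`. By its class are meant the steps of two public data sets, computed anew, that share its pattern of bonds formed, broken and changed in order between the same elements. The reactant, `CO[CH2:2][C@H:8]1C[O:1]1`, is an epoxide: a three-membered ring of O1, C8 and an unlabelled methylene carbon. C8 is the ring carbon that carries a substituent. It bears H8 and C2, and it is drawn as a stereocentre. C2 is a methylene carbon standing next to the ring, and it is bonded to the methoxy oxygen, so the side chain is a methoxymethyl group. O1 is the ring oxygen, bonded to C8 and to the unlabelled methylene carbon, which carries two hydrogens and no substituent. No second molecule enters: the step starts from this single epoxide and gives two molecules.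

Four bonds are concerned. C2-C8 breaks, which cuts the side chain from the ring. C8-H8 breaks as well. C2-H8 forms, so H8 ends on C2. C8-O1 rises to a double bond. At the saddle point three of the four named atoms form a ring, and a bond that changes lies outside it.

One product is `CO[CH3:2]`, dimethyl ether, in which C2 is now a methyl group on the methoxy oxygen. The other is `[C-:8]1=[O+:1]C1`, a three-membered ring again, in which C8 carries neither hydrogen nor substituent, with a formal negative charge on C8 and a formal positive charge on O1.

Counted from the minimum at the reactant end of the path: electronic energies, gas phase, geometries from B3LYP-D3(BJ)/def2-SVP throughout. Between B3LYP/def2-SVP and B3LYP-D3(BJ)/def2-SVP this step's barrier moves by -0.5 kcal/mol: from 86.0 kcal/mol to 85.5 kcal/mol. The 223 steps of its class computed alike show -0.3 kcal/mol in the median for that change, eight of ten between -0.6 kcal/mol and +0.2 kcal/mol: this step lies inside that span. Between B3LYP/def2-SVP and B3LYP-D3(BJ)/def2-SVP the class's median move is small, -0.3 kcal/mol: on a next step of this class computed alike it is the allowance that counts: 0.5 kcal/mol around the barrier at B3LYP/def2-SVP with the median added, as in eight of ten or more of these steps. On this step itself 86.0 kcal/mol with the median added gives 85.7 kcal/mol, 0.2 kcal/mol from the 85.5 kcal/mol at B3LYP-D3(BJ)/def2-SVP: within that allowance; with nothing added the two barriers lie 0.5 kcal/mol apart; this step is itself among the 223 steps counted.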